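As drawn, `c1(-c2ccccc2)cc(c(N)nc1)NCc1[c:8]c(N(C[CH:2]=[CH2:7])C(C2CC2)=O)ncc1>>[CH2:7]1[CH:2]CN(c2nccc(CNc3c(N)ncc(c3)-c3ccccc3)[c:8]21)C(=O)C1CC1`, the reactant carries its radical centre at C8, a pyridine ring carbon flanked by two substituted ring carbons. One of these bears the methylene of the amine side chain; the other bears the amide nitrogen. That nitrogen carries a cyclopropanecarbonyl group and an allyl group, whose terminal methylene is C7 and whose inner alkene carbon is C2. As drawn, the step is a closure of a six-membered ring by an aryl radical onto an allyl group. C7-C8 forms, C7-C2 falls to a single bond, and in the product the radical centre lies on C2, within the new ring.

The forecaster reasoned that an aryl radical is very reactive and that trading the alkene pi bond for a new carbon-carbon bond releases much energy. It concluded that the transition state should be early. The electron-poor pyridine ring was thought to help slightly. The forecaster argued that the tether must bring C7 close to the radical orbital, and that the amide nitrogen has to twist for this. Such preparation would add to the barrier. With an early transition state, the forming C7-C8 bond should remain long, perhaps slightly compressed by the tether.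

The calculation yields C7-C8 at 2.32 Å in the transition state. The guess of 2.30 Å for C7-C8 is 0.02 Å shorter than the calculated value. In the alkene unit the optimised structures have C7-C2 at 1.32 Å in the path's first minimum and C7-C2 measuring 1.35 Å in the transition structure. The closed ring shows C7-C8 measuring 1.51 Å at the path's product end and C7-C2 measuring 1.49 Å at the path's product end.

Barriers count from the starting minimum, as gas-phase electronic energy. Behind both geometries and energies stands a neural network potential named OrbMol v2. The climb comes out as a barrier of 5.6 kcal/mol. The blind guess of 7.0 kcal/mol for the barrier lies 1.4 kcal/mol over the calculated value. The step as a whole has a reaction energy that comes to -37.6 kcal/mol from start to end of the path. The path was followed from a single initial conformer. The potential approximates ωB97M-V with def2-TZVPD.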